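Start with what is drawn. The azide `Fc1cccc([N:4]=[N+:9]=[N-:3])c1` has three nitrogens in a row. N4 carries the aryl ring, with the fluorine meta to that nitrogen; N9 is the central atom with the formal plus charge; N3 is the terminal atom with the formal minus charge and nothing else on it. The alkene `CCO[C:1](C)=[CH2:8]` has its double bond between C1 and C8. C1 carries an ethoxy group and a methyl group, so it has no hydrogen at all, and C8 is a bare methylene end. Each partner has two distinct ends, so there are two ways to join them.

One way puts the substituted carbon on the terminal nitrogen: `Fc1cccc([N:4]=[N+:9]=[N-:3])c1.CCO[C:1](C)=[CH2:8]>>CCO[C@:1]1(C)[N:3]=[N:9][N:4](c2cccc(F)c2)[CH2:8]1`. Here N4-C8 forms and N3-C1 forms, giving `CCO[C@@]1(C)CN(c2cccc(F)c2)N=N1`, with the aryl-bearing nitrogen bonded to the methylene carbon. Call this the substituted carbon at terminal nitrogen path. The other way puts the substituted carbon on the substituted nitrogen: `Fc1cccc([N:4]=[N+:9]=[N-:3])c1.CCO[C:1](C)=[CH2:8]>>CCO[C@@:1]1(C)[N:4](c2cccc(F)c2)[N:9]=[N:3][CH2:8]1`. Here N4-C1 forms and N3-C8 forms, giving `CCO[C@:1]1(C)[CH2:8][N:3]=[N:9][N:4]1c1cccc(F)c1`, with the aryl-bearing nitrogen bonded to the carbon that holds ethoxy and methyl. Call this the substituted carbon at substituted nitrogen path. Either product is a ring of five atoms, three nitrogens and two carbons. Both rings as drawn keep one double bond, between N3 and N9, and N4 is single-bonded to N9. On both paths C1-C8 drops to a single bond, and so does N4-N9. The ethyl group and the aryl ring change none of their own bonds as drawn.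

What should happen at this fork, going by the structures alone? The forecaster reasoned that the ethoxy oxygen would push electron density onto C8. It thought that the accepting orbital of the azide would be concentrated on N3. The forecaster reasoned that C8 should pair with N3 and that C1 should pair with N4. The forecaster argued that the reverse pairing would mismatch the charge distribution. The forecaster expected that the substituted carbon at substituted nitrogen path would have the lower barrier. It guessed a definite size for the gap as well.

Energies are given in electronic energy at ωB97M-V/def2-TZVP//B3LYP-D3(BJ)/def2-SVP in the gas phase and a barrier is counted from the separated molecules, unless something else is named. On direction: the blind forecast that the substituted carbon at substituted nitrogen path would have the lower barrier holds: the barrier in electronic energy above the separated molecules at ωB97M-V/def2-TZVP//B3LYP-D3(BJ)/def2-SVP in the gas phase on the substituted carbon at terminal nitrogen path, 27.1 kcal/mol, is higher than that on the substituted carbon at substituted nitrogen path, 18.8 kcal/mol. The blind forecast of 3.0 kcal/mol for the gap by which the substituted carbon at substituted nitrogen path would lie below the other, both barriers taken in electronic energy above the separated molecules at ωB97M-V/def2-TZVP//B3LYP-D3(BJ)/def2-SVP in the gas phase, came out 5.3 kcal/mol too small. In the calculation, the substituted carbon at substituted nitrogen path is favoured over the substituted carbon at terminal nitrogen path, of the paths computed, and the barrier in electronic energy above the separated molecules at ωB97M-V/def2-TZVP//B3LYP-D3(BJ)/def2-SVP in the gas phase of the substituted carbon at terminal nitrogen path lies 8.3 kcal/mol above that of the substituted carbon at substituted nitrogen path.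

Now the two transition states. Each has the reacting atoms in a ring of five atoms, and each has two new bonds to look at. By bond order is meant the Wiberg bond order in the IAO basis, at B3LYP-D3(BJ)/def2-SVP. For each path there are two questions: how far has each new bond come, and how evenly do the two share the change?

N4-C8 has made 34% of its change in bond order at the transition state of the substituted carbon at terminal nitrogen path, and N3-C1 has made 33% of its change in bond order. That pair of bonds comes with a synchronicity of 0.99 at the transition state of the substituted carbon at terminal nitrogen path.

Turning to the other pairing, N4-C1 has made 22% of its change in bond order at the transition state of the substituted carbon at substituted nitrogen path, and N3-C8 has made 44% of its change in bond order. This pair of bonds comes with a synchronicity of 0.67 at the transition state of the substituted carbon at substituted nitrogen path. In terms of the two bonds themselves, at the transition state of the substituted carbon at substituted nitrogen path, N4-C1 is less advanced than N3-C8.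

Now the paths side by side, one question at a time. On evenness, the synchronicity at the transition state of the substituted carbon at substituted nitrogen path, 0.67, is smaller than that at the transition state of the substituted carbon at terminal nitrogen path, 0.99. On overall progress, the mean share of their change in bond order that the two forming bonds have made at the transition state of the substituted carbon at substituted nitrogen path, 33%, and that at the transition state of the substituted carbon at terminal nitrogen path, 34%, are about the same. As for where the saddle points sit, the transition state is early in both paths.

That leaves the two closed rings. At the product end, the reaction energy in electronic energy between the separate, relaxed molecules of the two sides at ωB97M-V/def2-TZVP//B3LYP-D3(BJ)/def2-SVP in the gas phase on the substituted carbon at terminal nitrogen path, -28.6 kcal/mol, is higher than that on the substituted carbon at substituted nitrogen path, -30.8 kcal/mol.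

A second pair of barriers to keep beside the first: the barrier in electronic energy above the separated molecules at B3LYP-D3(BJ)/def2-SVP in the gas phase on the substituted carbon at terminal nitrogen path, 19.7 kcal/mol, is higher than that on the substituted carbon at substituted nitrogen path, 11.3 kcal/mol.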